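Let us start with what stands on the board. One partner is `[H]/[N:3]=[NH+:1]\[CH-:7]O`: a chain of three reacting atoms, N3, N1 and C7. N3 carries one hydrogen and is drawn with a double bond to N1. N1 carries a hydrogen and a formal positive charge. C7 carries a formal negative charge, a hydrogen and a hydroxyl group. The other partner is `C[NH:8]C`, where N8 holds two methyl groups and the hydrogen H8. The product is `C[N:8](C)[NH:3][NH:1][CH2:7]O`, an open chain in which every bond is drawn single.

Reading across the arrow, we can list what must happen. N8-H8 breaks. C7-H8 forms, so the hydrogen of the amine ends on the carbon that bears the hydroxyl group. N8-N3 forms, so the amine nitrogen ends on the other end of the three-atom chain. N3-N1 drops to a single bond. The reacting atoms N8, H8, C7, N1 and N3 make up a ring of five atoms at the transition state.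

That leaves us with questions. How high is the climb? Where on the path does the transition state lie? Does the hydrogen leave N8 and arrive at C7 in one motion? And does the path have any stop on the way?

Two conventions before we walk: by bond order is meant the Wiberg bond order in the IAO basis, and barriers are counted from the complex of the two partners; unless something else is named they are given in electronic energy, in the gas phase, at B3LYP-D3(BJ)/def2-SVP.

Now we go along the path from the reactant end and look at the three bonds around N8 and H8. The calculation gives that at 25% of the stretch of the path in which the bonds change the electronic energy at B3LYP-D3(BJ)/def2-SVP in the gas phase is 40.5 kcal/mol above the complex of the two partners, with C7-H8 at 1.77 Å (bond order 0.14), N8-N3 at 2.20 Å (0.19), N8-H8 at 1.06 Å (0.77).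

What to look at next is the top itself. According to the calculation, the transition state comes at 38% of the stretch of the path in which the bonds change. The climb comes out as a 48.3 kcal/mol barrier in electronic energy above the complex of the two partners at B3LYP-D3(BJ)/def2-SVP in the gas phase. On the same geometries the calculation gives a 53.2 kcal/mol barrier in electronic energy above the complex of the two partners at ωB97M-V/def2-TZVP//B3LYP-D3(BJ)/def2-SVP in the gas phase.

How is the hydrogen shared between its two partners there? The calculation finds that at the transition state, N8-H8 and C7-H8 are about equally far along. As for the place of the top, judged by how far the bond changes have come, the transition state is central.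

Is there a stop on the way to the product? The calculation says that the path runs in one stage.

We now go to the product end of the stretch and look at the same three bonds again, with an eye on the distance between the two nitrogen atoms. The calculation gives that at 98% of the stretch of the path in which the bonds change the electronic energy at B3LYP-D3(BJ)/def2-SVP in the gas phase is 6.8 kcal/mol above the complex of the two partners, with C7-H8 at 1.10 Å (bond order 0.90), N8-N3 at 1.67 Å (0.87), N8-H8 at 2.12 Å (0.03).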